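Which bonds have to be made and broken, label by label, in `O[C@H]1C[C@H:5]2[O:9][C@@H:8]12>>O[C@H]1C[C-:5]=[O+:9][CH2:8]1`?

The steps classed with this one are steps that start from one molecule, taken from two public data sets and computed anew; they share one pattern of bonds with it: a carbon-hydrogen bond forms, a carbon-carbon bond breaks, a carbon-hydrogen bond breaks and a carbon-oxygen single bond becomes a double bond. In the steps of one class the same bonds change and the same ones share an atom; the members have at most 10 non-hydrogen atoms.

Which of these changes fall on which atoms here? C8-H5 forms. C5-H5 breaks, and C5-C8 breaks in the same step, and C5 is the atom these two bonds share. C5-O9 rises to a double bond. H5 starts on C5 and ends on C8.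

What is the reactant? It is a small bicyclic alcohol with five ring atoms. A four-membered carbon ring and a three-membered ring of C5, C8 and O9 share the bond between C5 and C8. The hydroxyl group stands on an unlabelled ring carbon bonded to C8, and a methylene group links that carbon to C5. C5 carries H5, the methylene group, O9 and C8. C8 carries one hydrogen, O9, C5 and the hydroxyl-bearing carbon.

What is new in the product? One five-membered ring, holding O9, replaces the two fused rings. C5 has no hydrogen and bears a formal negative charge. O9 bears a formal positive charge. C8 is now a methylene carbon with two hydrogens.

The two barriers told here count from the minimum at the reactant end of the path; in this class one molecule passes through the saddle point; all at B3LYP-D3(BJ)/def2-SVP in the gas phase, the geometries and harmonic frequencies too. A barrier with zero-point energy is the electronic barrier plus the change in the energy that vibrations retain at absolute zero. This step's barrier goes from 63.7 kcal/mol in electronic energy to 60.6 kcal/mol with zero-point energy: by -3.1 kcal/mol. Counted over 199 of the class's steps, the correction has a median of -4.3 kcal/mol; the middle four fifths reach from -5.3 kcal/mol to -3.2 kcal/mol; the step told here lies over that range. For a further step of the class: its electronic barrier less 4.3 kcal/mol, margin 1.1 kcal/mol: enough in at least four of five counted steps. 63.7 kcal/mol less 4.3 kcal/mol leaves 59.4 kcal/mol; computed: 60.6 kcal/mol; the gap, 1.2 kcal/mol, lies outside the margin.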